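The groups around the reacting atoms can be read off the drawing: `c1([nH]c(=O)sc1)-c1cc(S(=O)(=O)NC2CCCC2)c(c(N(C[CH:1]=[CH2:7])C(C2CC2)=O)[c:8]1)C>>[nH]1c(scc1-c1cc(c(c2[c:8]1[CH2:7][CH:1]CN2C(=O)C1CC1)C)S(=O)(=O)NC1CCCC1)=O`. C8 is the ring carbon that carries the radical. One of its ring neighbours bears the thiazolone ring, and the other bears the amide nitrogen. That nitrogen holds a cyclopropyl carbonyl group and an allyl group, whose alkene is C1 and C7, with C7 as the terminal methylene carbon.

Which bonds change? C7-C8 forms and C7-C1 becomes single. In the product the radical sits on C1. The drawing shows an attack of an aryl radical on an allyl group that makes a six-membered ring.

What would one expect from these structures? The forecaster reasoned that an aryl radical is very reactive. It reasoned that turning a carbon-carbon pi bond into a strong sigma bond should release much energy, so the barrier should be small and the forming bond long. The forecaster also judged that the tether must let the radical orbital reach the far alkene terminus, and that this should cost some energy. Attack at the unsubstituted terminus should help a little, as should forming a secondary radical.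

How far apart are C7 and C8 in the transition structure? The optimised structure shows C7-C8 measuring 2.34 Å at the saddle point. On this distance, the forecast of 2.30 Å for C7-C8 came out 0.04 Å too short. The product has C7-C8 at 1.51 Å in the path's last minimum. Across the alkene, the computation returns C7-C1 measuring 1.33 Å at the reactant end of the path, C7-C1 measuring 1.35 Å at the saddle point and C7-C1 measuring 1.49 Å at the end of the path.

How high is the climb? The measure is gas-phase electronic energy, from the minimum on the reactant side. The source of both energies and geometries is the neural network potential OrbMol v2. The computation shows a barrier of 4.3 kcal/mol. As for that height, the blind forecast of 8.0 kcal/mol for the barrier lay 3.7 kcal/mol too high. A single initial conformer lies behind the barrier.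

Where does the step finish? The ring closure comes with a -36.9 kcal/mol reaction energy between the path's two minima. The potential imitates ωB97M-V in def2-TZVPD.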